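What has to be made and what has to be broken in `COC(=O)[C:3]1=[CH:1][CH:2]=[CH:9]C1.C1COC([CH:7]=[O:6])O1>>COC(=O)[C@:3]12C[C@H:9]([CH:2]=[CH:1]1)[O:6][C@@H:7]2C1OCCO1`? Two bonds form: C3-C7 and C9-O6. C3 is the ring carbon that carries the ester group, C9 is the ring carbon at the far end of the two drawn double bonds, and C7 and O6 are the two atoms of the aldehyde's carbonyl group. No bond breaks outright as drawn. C3-C1 drops to a single bond, C2-C9 drops to a single bond and C7-O6 drops to a single bond, while C1-C2 rises to a double bond. As drawn, from left to right, this step is a hetero-Diels-Alder reaction of a diene with a heterodienophile.

Where does any number for this step come from? The saddle point and the minima on both sides were optimised at B3LYP-D3(BJ)/def2-SVP, and each other level named here is a single point on those geometries. At the saddle point the reacting atoms form a ring of six atoms, and the arrangement is endo, with the ester's carbonyl group s-cis to the C3-C1 double bond. Two questions stay open. How high is the barrier at each level? How far does each of those numbers lie from the one at the geometry's own level?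

The level is B3LYP-D3(BJ)/def2-SVP in the gas phase, the energies are given in electronic energy and a barrier is counted from the separated molecules, unless something else is named. For the saddle point as optimised, the calculation finds a barrier that comes to 9.9 kcal/mol above the separated molecules, in electronic energy at B3LYP-D3(BJ)/def2-SVP in the gas phase. Is that number peculiar to its level? The next single point yields a barrier that comes to 19.7 kcal/mol above the separated molecules, in electronic energy at B3LYP/6-31G(d)//B3LYP-D3(BJ)/def2-SVP in the gas phase. Another name on the list brings a barrier that comes to 6.8 kcal/mol above the separated molecules, in electronic energy at PBE0-D3(BJ)/def2-SVP//B3LYP-D3(BJ)/def2-SVP in the gas phase. The remaining two levels share one basis set. One of them gives a barrier that comes to 13.7 kcal/mol above the separated molecules, in electronic energy at ωB97M-V/def2-TZVP//B3LYP-D3(BJ)/def2-SVP in the gas phase, and the other gives a barrier that comes to 17.4 kcal/mol above the separated molecules, in electronic energy at ωB97X-D/def2-TZVP//B3LYP-D3(BJ)/def2-SVP in the gas phase.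

What about the two ends of the path? For the minima as optimised, the calculation has a reaction energy of -11.8 kcal/mol between the separate, relaxed molecules of the two sides, in electronic energy at B3LYP-D3(BJ)/def2-SVP in the gas phase. The single points supply a reaction energy of -1.6 kcal/mol between the separate, relaxed molecules of the two sides, in electronic energy at B3LYP/6-31G(d)//B3LYP-D3(BJ)/def2-SVP in the gas phase, and then a reaction energy of -20.1 kcal/mol between the separate, relaxed molecules of the two sides, in electronic energy at PBE0-D3(BJ)/def2-SVP//B3LYP-D3(BJ)/def2-SVP in the gas phase. The remaining pair supplies a reaction energy of -14.8 kcal/mol between the separate, relaxed molecules of the two sides, in electronic energy at ωB97M-V/def2-TZVP//B3LYP-D3(BJ)/def2-SVP in the gas phase, and then a reaction energy of -10.2 kcal/mol between the separate, relaxed molecules of the two sides, in electronic energy at ωB97X-D/def2-TZVP//B3LYP-D3(BJ)/def2-SVP in the gas phase.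

Now the second question, with the barriers taken in the same order. From B3LYP-D3(BJ)/def2-SVP to B3LYP/6-31G(d)//B3LYP-D3(BJ)/def2-SVP the barrier, counted from the separated molecules, rises by 9.8 kcal/mol; both barriers are in electronic energy in the gas phase. The next single point needs the same check: from B3LYP-D3(BJ)/def2-SVP to PBE0-D3(BJ)/def2-SVP//B3LYP-D3(BJ)/def2-SVP the barrier, counted from the separated molecules, falls by 3.1 kcal/mol; both barriers are in electronic energy in the gas phase. What of the pair that shares a basis set? For the one, from B3LYP-D3(BJ)/def2-SVP to ωB97M-V/def2-TZVP//B3LYP-D3(BJ)/def2-SVP the barrier, counted from the separated molecules, rises by 3.8 kcal/mol; both barriers are in electronic energy in the gas phase. For the other, from B3LYP-D3(BJ)/def2-SVP to ωB97X-D/def2-TZVP//B3LYP-D3(BJ)/def2-SVP the barrier, counted from the separated molecules, rises by 7.5 kcal/mol; both barriers are in electronic energy in the gas phase.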